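Look at what sits on the reacting atoms in `C[Si](C)(C)[CH:4]=[N+:6]=[N-:9].C[C:5]1=[CH:3]C(=O)OC1=O>>C[Si](C)(C)[C@@H:4]1[N:6]=[N:9][C@@:5]2(C)C(=O)OC(=O)[C@@H:3]12`. Take the left partner. C4 is the carbon of the diazo group, and it carries a trimethylsilyl group and one hydrogen. It is bound to N6, which has the formal plus charge, and N6 is bound to the terminal N9, which has the formal minus charge. Now the right partner. Here C3 and C5 are joined by a double bond, with a methyl group on C5 and a hydrogen on C3. What stands next to them? Each of the two is joined to a carbonyl carbon, and those two carbonyl carbons are linked through one ring oxygen, so C3 and C5 belong to a cyclic anhydride with five ring atoms. What tells C3 from C5, then? As drawn, the methyl group on C5 against the hydrogen on C3.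

As drawn, from left to right, this step is a 1,3-dipolar cycloaddition of a diazo compound to an alkene.

Which atoms join up? C4 bonds to C3, and N9 bonds to C5, so two new bonds form, C4-C3 and N9-C5. Notice the orientation this gives you: the carbon bearing silicon goes to the alkene carbon bearing hydrogen, and the terminal nitrogen goes to the alkene carbon bearing the methyl group. What gives way? The C3-C5 double bond drops to a single bond, and C4-N6 drops to a single bond. No atom leaves: the trimethylsilyl group, the methyl group and both carbonyl groups all stand in the product where they stood in the partners.

And what do you have at the end? C4 now carries silicon, hydrogen, N6 and C3. C5 carries the methyl group, N9, C3 and a carbonyl carbon, so it bears no hydrogen. C3 carries hydrogen, C4, C5 and the other carbonyl carbon. N6 and N9 stand joined by a double bond as drawn, and the product has no formal charge. The new ring of five atoms, C4, N6, N9, C5 and C3, shares C3-C5 with the anhydride ring. And at the saddle point? There the reacting atoms form a ring of five atoms.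

Energies are electronic, at B3LYP-D3(BJ)/def2-SVP in the gas phase, counted from the complex of the two partners; how far a bond has come means the share made of its change in Wiberg bond order between the path's two ends. This step's barrier is 15.7 kcal/mol and its reaction energy -14.4 kcal/mol. The saddle point has C4-C3 at 2.13 Å (bond order 0.42) and N9-C5 at 2.25 Å (bond order 0.30). There the two forming bonds have come 38% of their way on the mean; in its class, 657 steps computed alike, the median is 34% and eight of ten lie between 27% and 39%: this step lies at the upper edge of that span, within a point of its end. Cut in two at their median reaction energy, -23.3 kcal/mol, these steps part so: the more downhill half has its saddle points at a median of 32%, the other half at 37%: in this class the bonds have come less far at the saddle points of the more downhill steps; this step is of the less downhill half. Three classes, computed alike and ordered by their median reaction energies, each with that median and, behind it, the median of how far the bonds have come at its saddle points: 3,848 steps of the kind a Diels-Alder reaction: -34.9 kcal/mol, 35%; this step's own class, 657 steps: -23.3 kcal/mol, 34%; 44 steps of the kind a loss of carbon dioxide from a 1,3,4-oxathiazol-2-one to a nitrile sulfide: +8.6 kcal/mol, 62%. In this step's class the bonds have come within 7 points of the class's median in eight of ten or more of the steps: so much to allow for on a next step of the class; less far the more downhill that next step is. On the same geometries the more reliable ωB97M-V/def2-TZVP gives this step a reaction energy of -22.3 kcal/mol. At ωB97M-V/def2-TZVP the median reaction energy for this step's class would be about -31 kcal/mol in place of -23.3 kcal/mol. At ωB97M-V/def2-TZVP the median reaction energy for the loss of carbon dioxide from a 1,3,4-oxathiazol-2-one to a nitrile sulfide would be about +18 kcal/mol in place of +8.6 kcal/mol.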